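How does this step run, and how high is its barrier?

Good question, and the drawing is the place to begin: `[H]/N=[C:3](/[C:6](N(C)C)=[O:8])[CH2:1][CH3:9]>>[CH2:9]=[CH2:1].CN(C)[C:6]([OH:8])=[C:3]=N`. On the left, C3 is the imine carbon. It carries the imine nitrogen with its hydrogen, an ethyl group and the carbonyl carbon C6. C6 in turn carries O8 as its carbonyl oxygen, and it also bears a dimethylamino group. The ethyl group is joined to C3 through its methylene carbon C1. Its other carbon, C9, is a methyl carbon, and H9 is one of its three hydrogens.

On the right stand two fragments. One is ethylene, `[CH2:9]=[CH2:1]`, built from C1 and C9. The other, `CN(C)[C:6]([OH:8])=[C:3]=N`, keeps C3, C6, O8 and the dimethylamino group, and here the former H9 sits on O8. The dimethylamino group and the imine nitrogen stay attached on the right. Notice that H9 has to travel from C9 to O8, and that the two ends of that journey are linked through C1, C3 and C6.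

Comparing the two sides tells us which bonds change. O8-H9 forms. C9-H9 breaks, and C1-C3 breaks. C1-C9 rises to a double bond, C6-C3 rises to a double bond, and C6-O8 drops to a single bond. That makes one bond that forms, two that break and three that change their order. Now trace the atoms H9, C9, C1, C3, C6, O8 and back to H9. At the transition state these six reacting atoms form a ring. Hold on to that list, because we will come back to it.

What would one expect from these structures alone? One forecaster reasoned from the drawing without any calculation. The forecaster thought that H9 would move to O8 through this ring while the C1-C3 bond lengthened and broke. It reasoned that everything would happen in one cyclic transition state. It argued that no intermediate was plausible, since a stepwise route would require a discrete carbanion or radical pair. The forecaster reasoned that breaking a saturated carbon-carbon bond and an unactivated methyl carbon-hydrogen bond would be costly. It expected the dimethylamino group to push electron density onto O8. The forecaster assumed that this push would give only limited help with the cost. It expected the hydrogen transfer to this oxygen to run ahead of the carbon-carbon cleavage. The forecaster pictured the transition state near the middle of the path, with partial bonding throughout the ring.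

Now we can walk the path from the reactant end, and two conventions come in. Energies are given in electronic energy at B3LYP-D3(BJ)/def2-SVP in the gas phase, unless something else is named, and a barrier is counted from the minimum at the reactant end of the path. Bond orders are Wiberg bond orders in the IAO basis and charges are IAO charges. Three bonds are worth watching on the way: O8-H9, C9-H9 and C1-C3.

Where do these three stand near the start of the stretch in which the bonds change? At 1% of the stretch of the path in which the bonds change the electronic energy at B3LYP-D3(BJ)/def2-SVP in the gas phase is 22.9 kcal/mol above the minimum at the reactant end of the path, with O8-H9 at 1.84 Å (bond order 0.04), C9-H9 at 1.09 Å (0.91), C1-C3 at 1.69 Å (0.93).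

Next, do the bonds change together or one after the other? The useful mark for each bond is the place on the path where its change reaches the midpoint. O8-H9 is half changed at 47% of the stretch of the path in which the bonds change; C9-H9 is half changed at 47% of that stretch; C1-C3 is half changed at 48% of that stretch. The blind forecast that the path would run in one stage holds: along the path the bonds change in one stage. As for the sequence, the forecast that O8-H9 would change before C1-C3 along the path stays open: the calculation does not settle it.

Now go up to the top of the climb. Where on the path does it lie? The transition state comes at 58% of the stretch of the path in which the bonds change. The blind forecast that the transition state would be central does not hold: judged by how far the bond changes have come, the transition state is late. Look there at H9 between its two partners. At the transition state, C9-H9 and O8-H9 are about equally far along.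

How high is this top? The calculation gives a 77.6 kcal/mol barrier in electronic energy above the minimum at the reactant end of the path at B3LYP-D3(BJ)/def2-SVP in the gas phase. Beside it stands an 83.3 kcal/mol barrier in electronic energy above the minimum at the reactant end of the path at ωB97M-V/def2-TZVP//B3LYP-D3(BJ)/def2-SVP in the gas phase. On the height of the climb, the blind forecast of 50.0 kcal/mol for the barrier in electronic energy above the minimum at the reactant end of the path at B3LYP-D3(BJ)/def2-SVP in the gas phase lies 27.6 kcal/mol under the calculated value.

Past the top, what has become of the same three bonds? At 75% of the stretch of the path in which the bonds change the electronic energy at B3LYP-D3(BJ)/def2-SVP in the gas phase is 76.2 kcal/mol above the minimum at the reactant end of the path, with O8-H9 at 0.99 Å (bond order 0.74), C9-H9 at 1.81 Å (0.11), C1-C3 at 2.44 Å (0.15). The point at 75% of that stretch is not the path's end: its energy stands 6.4 kcal/mol above the minimum at the product end of the path. The step has a reaction energy in electronic energy between the minima at the two ends of the path at B3LYP-D3(BJ)/def2-SVP in the gas phase that comes to 69.8 kcal/mol.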